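Which bonds change, and how high is the barrier, when these two molecules react: `CC[C:2]#[N+:9][C-:6](C)C.C[C:4](C(F)(F)F)=[O:3]>>CC[C:2]1=[N:9][C:6](C)(C)[O:3][C@@:4]1(C)C(F)(F)F`?

Begin with the frontier orbitals, and name the molecules: partner A is `CC[C:2]#[N+:9][C-:6](C)C`, which bears C2, C6 and N9, and partner B is `C[C:4](=[O:3])C(F)(F)F`, which bears O3 and C4. The calculation places the HOMO of partner A at -4.9 eV at B3LYP-D3(BJ)/def2-SVP and the LUMO of partner A at 0.2 eV at B3LYP-D3(BJ)/def2-SVP. Its other partner has the HOMO of partner B at -7.9 eV at B3LYP-D3(BJ)/def2-SVP and the LUMO of partner B at -1.7 eV at B3LYP-D3(BJ)/def2-SVP. Which filled orbital stands closest to the other partner's empty orbital? The gap from the HOMO of partner A to the LUMO of partner B at B3LYP-D3(BJ)/def2-SVP, 3.2 eV, is smaller than the gap from the HOMO of partner B to the LUMO of partner A at B3LYP-D3(BJ)/def2-SVP, 8.1 eV.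

Now look at the drawing. In partner A, C2 carries an ethyl group and a triple bond to N9, which bears a positive formal charge. N9 is joined to C6, which carries two methyl groups and a negative formal charge. In partner B, C4 carries a methyl group and a trifluoromethyl group and is double-bonded to O3. The product is `CC[C:2]1=[N:9][C:6](C)(C)[O:3][C@@:4]1(C)C(F)(F)F`, a ring of five atoms. Two bonds form, C2-C4 and C6-O3, while C2-N9 drops to a double bond and C4-O3 drops to a single bond. The step drawn here, read from left to right, is a 1,3-dipolar cycloaddition of a nitrile ylide to a carbonyl group.

Several questions are open. How long are the new bonds at the saddle point, and which of them has come further? Does charge pass between the partners by then? What does bending each partner cost?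

As a convention, by bond order is meant the Wiberg bond order in the IAO basis, by charge the IAO charge, at B3LYP-D3(BJ)/def2-SVP. The optimised saddle point has 3.45 Å for C2-C4 and 3.08 Å for C6-O3 at the transition state. The path ends with C2-C4 at 1.54 Å at the product end of the path and C6-O3 at 1.45 Å. And the bond orders of the two new bonds? The bond order of C2-C4 at the transition state, 0.00, and that of C6-O3, 0.00, are about the same. C6-O3 and C2-C4 are about equally far along at the transition state. What of the carbon-oxygen double bond of partner B? The structure shows a C4-O3 bond order of 1.90 at the transition state. This is an early transition state. The saddle point also has a single imaginary frequency of 60i cm-1, and C2-C4 makes up 62% of the stretching of the two forming bonds in the imaginary mode.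

For the charge, the same structure carries a net charge of 0.01 e on partner A at the transition state and a net charge of -0.01 e on partner B at the transition state.

Now we can turn to energies: the level is ωB97M-V/def2-TZVP//B3LYP-D3(BJ)/def2-SVP in the gas phase, the energies are given in electronic energy and a barrier is counted from the separated molecules, unless something else is named. What does it cost to bend each partner into its shape at the saddle point? The electronic distortion energy of partner A at B3LYP-D3(BJ)/def2-SVP in the gas phase, 0.3 kcal/mol, and that of partner B, 0.4 kcal/mol, are about the same. Against that cost stands an electronic interaction energy of -10.6 kcal/mol between the two distorted partners at the transition state at B3LYP-D3(BJ)/def2-SVP in the gas phase.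

How high is the barrier? The calculation gives a -7.7 kcal/mol barrier at ωB97M-V/def2-TZVP//B3LYP-D3(BJ)/def2-SVP in the gas phase, in electronic energy, above the separated molecules. The same saddle point also carries a 0.4 kcal/mol barrier at ωB97M-V/def2-TZVP//B3LYP-D3(BJ)/def2-SVP in the gas phase, in electronic energy, above the complex of the two partners. The separated molecules first bind to a complex that lies 8.1 kcal/mol below them; the saddle point lies above that complex and below the separated molecules: hence the minus sign.

Where does the step end? Its closing figure is a -71.5 kcal/mol reaction energy at ωB97M-V/def2-TZVP//B3LYP-D3(BJ)/def2-SVP in the gas phase, in electronic energy, between the separate, relaxed molecules of the two sides.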